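The ring in which the bonds change has six atoms at the saddle point of this reaction: `C[C:1]1=[CH:8]C[CH:2]=[CH:9]1.CCC[CH:4]=[O:7]>>CCC[C@@H:4]1[C@@H:8]2C[C@@H:2]([CH:9]=[C:1]2C)[O:7]1`. The step drawn here, read from left to right, is a hetero-Diels-Alder reaction of a diene with a heterodienophile. Four of those ring atoms, C8, C1, C9 and C2, belong to the diene `C[C:1]1=[CH:8]C[CH:2]=[CH:9]1`, which carries its methyl group on C1. The other two, C4 and O7, are the carbon and oxygen of the aldehyde group in `CCC[CH:4]=[O:7]`, with the propyl chain on C4. Reading the drawing from left to right, C8-C4 forms and C2-O7 forms. C8-C1 drops to a single bond, and so does C9-C2. C4-O7 drops to a single bond too, and C1-C9 rises to a double bond. The methylene carbon between C8 and C2 keeps the bonds it has. The saddle point is the exo one, with propyl as the reference group.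

The saddle point and the minima on both sides were optimised at B3LYP-D3(BJ)/def2-SVP. Every other level here is a single point on those geometries. When a paper quotes me a barrier, I ask two things. How high is it for this step? And how far does the number differ when these same structures are taken at another level?

Unless something else is named, barriers are counted from the separated molecules and given in electronic energy, in the gas phase, at B3LYP-D3(BJ)/def2-SVP. Begin with the dispersion term of the geometry's own level: at B3LYP-D3(BJ)/def2-SVP, in electronic energy, the D3(BJ) dispersion term lowers the barrier, counted from the separated molecules, by 7.2 kcal/mol. Another single point changes the basis set as well, and here with B3LYP-D3(BJ)/def2-SVP as the reference, B3LYP/6-31G(d)//B3LYP-D3(BJ)/def2-SVP gives a barrier, counted from the separated molecules, that is 5.8 kcal/mol higher, in electronic energy in the gas phase. Two single points then bring in a new functional, one basis set after the other. With the first basis set, with B3LYP-D3(BJ)/def2-SVP as the reference, ωB97X-D/6-311+G(d,p)//B3LYP-D3(BJ)/def2-SVP gives a barrier, counted from the separated molecules, that is 3.5 kcal/mol higher, in electronic energy in the gas phase. With the second, with B3LYP-D3(BJ)/def2-SVP as the reference, ωB97X-D/def2-TZVP//B3LYP-D3(BJ)/def2-SVP gives a barrier, counted from the separated molecules, that is 4.9 kcal/mol higher, in electronic energy in the gas phase. The remaining single point brings in another functional again, and with B3LYP-D3(BJ)/def2-SVP as the reference, PBE0-D3(BJ)/def2-TZVP//B3LYP-D3(BJ)/def2-SVP moves the barrier, counted from the separated molecules, by no more than 0.8 kcal/mol, in electronic energy in the gas phase: the two values count as about the same.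

What do these come to as barriers, level by level? The reference itself stands at a barrier of 18.2 kcal/mol at B3LYP-D3(BJ)/def2-SVP in the gas phase, in electronic energy, above the separated molecules. Its counterpart free of the dispersion term has a barrier of 25.4 kcal/mol at B3LYP/def2-SVP//B3LYP-D3(BJ)/def2-SVP in the gas phase, in electronic energy, above the separated molecules. The single point with the changed basis set gives a barrier of 24.0 kcal/mol at B3LYP/6-31G(d)//B3LYP-D3(BJ)/def2-SVP in the gas phase, in electronic energy, above the separated molecules. The new functional brings a barrier of 21.7 kcal/mol at ωB97X-D/6-311+G(d,p)//B3LYP-D3(BJ)/def2-SVP in the gas phase, in electronic energy, above the separated molecules. Its second basis set brings a barrier of 23.1 kcal/mol at ωB97X-D/def2-TZVP//B3LYP-D3(BJ)/def2-SVP in the gas phase, in electronic energy, above the separated molecules. The remaining single point gives a barrier of 17.4 kcal/mol at PBE0-D3(BJ)/def2-TZVP//B3LYP-D3(BJ)/def2-SVP in the gas phase, in electronic energy, above the separated molecules.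

Where does the bicyclic product `CCC[C@H]1O[C@@H]2C=C(C)[C@H]1C2` lie against the two separate starting molecules? The reference has a -9.2 kcal/mol reaction energy at B3LYP-D3(BJ)/def2-SVP in the gas phase, in electronic energy, between the separate, relaxed molecules of the two sides. Its counterpart free of the dispersion term has a -2.4 kcal/mol reaction energy at B3LYP/def2-SVP//B3LYP-D3(BJ)/def2-SVP in the gas phase, in electronic energy, between the separate, relaxed molecules of the two sides. The single point with the changed basis set gives a -3.5 kcal/mol reaction energy at B3LYP/6-31G(d)//B3LYP-D3(BJ)/def2-SVP in the gas phase, in electronic energy, between the separate, relaxed molecules of the two sides. The new functional brings a -9.9 kcal/mol reaction energy at ωB97X-D/6-311+G(d,p)//B3LYP-D3(BJ)/def2-SVP in the gas phase, in electronic energy, between the separate, relaxed molecules of the two sides. Its second basis set brings a -9.0 kcal/mol reaction energy at ωB97X-D/def2-TZVP//B3LYP-D3(BJ)/def2-SVP in the gas phase, in electronic energy, between the separate, relaxed molecules of the two sides. The remaining single point gives a -13.3 kcal/mol reaction energy at PBE0-D3(BJ)/def2-TZVP//B3LYP-D3(BJ)/def2-SVP in the gas phase, in electronic energy, between the separate, relaxed molecules of the two sides.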